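Start with the drawing and with what stands on and beside the reacting atoms: `COC(=O)[C:4]1=[CH:9][C@@H:1]2[C@](C)(C=O)C[C@H:3]1[O:5][C:7]2=O>>COC(=O)[C:4]1=[CH:3]C[C@@](C)(C=O)[CH:1]=[CH:9]1.O=[C:7]=[O:5]`.

As drawn, from left to right, this step is a retro-Diels-Alder loss of carbon dioxide from the bicyclic adduct of a 2-pyrone and an alkene.

The reactant `COC(=O)[C:4]1=[CH:9][C@H:1]2[C:7](=O)[O:5][C@@H:3]1C[C@@]2(C)C=O` is a bridged lactone, and its two bridgehead carbons, C1 and C3, each carry one hydrogen. C1 holds the lactone carbonyl carbon C7, and its other carbon neighbours are C9 and the ring carbon that bears a methyl group and a formyl group. C3 holds the ring oxygen O5, and its carbon neighbours are C4 and a methylene group, which links it to that same methyl- and formyl-bearing carbon. C4 bears the methyl ester group and is double-bonded to C9, which carries one hydrogen. C7 has its own carbonyl oxygen besides O5.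

Two bonds break: C1-C7 and C3-O5. Carbon dioxide `O=[C:7]=[O:5]` is the bridge of C7 and O5 with its carbonyl oxygen, and in it O5-C7 rises to a double bond. The other product, `COC(=O)[C:4]1=[CH:3]C[C@@](C)(C=O)[CH:1]=[CH:9]1`, is a six-membered carbon ring with two double bonds. C1-C9 rises to a double bond, C4-C3 rises to a double bond, and C9-C4 drops to a single bond that joins the two. In this ring C1 is a double-bond carbon next to the carbon with the methyl and formyl groups, and C3 is a double-bond carbon next to the methylene group.

The energies are electronic, in the gas phase; both levels are run on one set of geometries, from B3LYP-D3(BJ)/def2-SVP; each reaction energy is taken between the separate, relaxed molecules of the two sides.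

This step's reaction energy reads -3.9 kcal/mol at M06-2X/def2-TZVP and -2.0 kcal/mol at ωB97M-V/def2-TZVP; that is a shift of +1.9 kcal/mol.

In this class, with 384 steps counted, the same change of level shifts the reaction energy by +1.8 kcal/mol in the median, by +1.4 kcal/mol to +2.4 kcal/mol in eight of ten; this step is among those counted and lies inside that span.

As to a further step of the class, add 1.8 kcal/mol to the value at M06-2X/def2-TZVP, and the result estimates that step's reaction energy at ωB97M-V/def2-TZVP, usually to within 0.6 kcal/mol, that span's farthest reach from its median; it is the shift's spread that the margin measures: how near either level comes to the true value is another matter.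

This step by the rule: -3.9 kcal/mol plus 1.8 kcal/mol comes to -2.1 kcal/mol; at ωB97M-V/def2-TZVP the calculation gives -2.0 kcal/mol, 0.1 kcal/mol away, inside the margin.

How often such an estimate holds was counted on some computed cases of the class; for further cases it may hold less often.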